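How different is the barrier of this step between two kinds of calculation, and what do I allow for on a next step of its kind?

Look at the groups around the reacting atoms in `C[C:8](N[C:6](N)=[O:1])=[C:9](C)C>>C[C:8]12N[C:6]1(N)[O:1][C:9]2(C)C`: the alkene carbon C8 bears a methyl group and the urea nitrogen, its partner C9 bears two methyl groups, and the carbonyl carbon C6, double-bonded to O1, bears that same nitrogen and an amino group.

A carbon-carbon bond forms, a carbon-oxygen bond forms, a carbon-carbon double bond becomes a single bond and a carbon-oxygen double bond becomes a single bond: this pattern the step shares with the other members of its class, steps that start from one molecule, all from a public data set, all recomputed alike.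

The sorting looks at the changing bonds and at which of them share an atom, at nothing beyond in the molecule; the members hold up to 9 non-hydrogen atoms.

The reactant is an open chain: C8 and C6 are linked through one nitrogen, which carries a hydrogen, and the chain C9, C8, nitrogen, C6, O1 runs five atoms long with C9 and O1 at its ends. In the step, C6-C8 forms and C9-O1 forms, while C8-C9 drops to a single bond and C6-O1 drops to a single bond. The product, `C[C:9]1(C)[O:1][C:6]2(N)N[C:8]12C`, holds two new rings that share the new bond between C6 and C8: a three-membered ring of C6, C8 and the nitrogen, and a four-membered ring of C6, C8, C9 and O1. C6 now bears the amino group, the ring nitrogen, O1 and C8; C8 bears its methyl group, the ring nitrogen, C6 and C9; O1 links C6 to C9.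

Barriers from the minimum at the reactant end of the path, in electronic energy, in the gas phase, on geometries optimised at B3LYP-D3(BJ)/def2-SVP.

This step's barrier is 84.3 kcal/mol at M06-2X/def2-TZVP and 82.0 kcal/mol at ωB97M-V/def2-TZVP: it moves by -2.3 kcal/mol.

In its class, 118 steps computed alike, the same change comes to -1.8 kcal/mol in the median and to between -2.7 kcal/mol and -0.7 kcal/mol in eight of ten: this step lies inside that span.

For a next step computed alike expect the barrier at ωB97M-V/def2-TZVP within 1.1 kcal/mol of its barrier at M06-2X/def2-TZVP plus the class's median: the sum lay that near in eight of ten or more of the steps counted.

If nothing is added, this step's barrier at M06-2X/def2-TZVP is 2.3 kcal/mol off the one at ωB97M-V/def2-TZVP; the sum with the median, 82.5 kcal/mol, is 0.5 kcal/mol off, within the allowance.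

The 118 steps counted include this step.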